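`[NH:4]=[CH2:3].N[CH2:9][CH2:2][OH:6]`

At the saddle point of this step the reacting atoms form a ring of six atoms: H6, O6, C2, C9, C3 and N4. The structures on the two sides say what has to happen in that ring. The imine `[CH2:3]=[NH:4]` meets the amino alcohol `N[CH2:9][CH2:2][OH:6]`, and the products are `[CH2:2]=[O:6]` and `N[CH2:9][CH2:3][NH2:4]`. The hydroxyl hydrogen H6 passes from O6 to N4: O6-H6 breaks and H6-N4 forms. The carbon C9, which carries the amino group, passes from C2 to C3: C2-C9 breaks and C9-C3 forms. C2-O6 rises to a double bond, and C3-N4 drops to a single bond.

The saddle point and the minima on both sides were optimised at B3LYP-D3(BJ)/def2-SVP in the gas phase; each other level here is a single point on those geometries. How high is the barrier at each level? How far does each value lie from the one at the level of the geometries? What does the reaction energy come to at each level?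

Barriers are counted from the separated molecules; unless something else is named they are given in electronic energy, in the gas phase, at B3LYP-D3(BJ)/def2-SVP. For this step the calculation gives a 56.1 kcal/mol barrier in electronic energy above the separated molecules at B3LYP-D3(BJ)/def2-SVP in the gas phase. One single point, with the same basis set, yields a 61.1 kcal/mol barrier in electronic energy above the separated molecules at B3LYP/def2-SVP//B3LYP-D3(BJ)/def2-SVP in the gas phase. Another single point returns a 65.8 kcal/mol barrier in electronic energy above the separated molecules at M06-2X/def2-TZVP//B3LYP-D3(BJ)/def2-SVP in the gas phase. The remaining single point delivers a 66.8 kcal/mol barrier in electronic energy above the separated molecules at ωB97M-V/def2-TZVP//B3LYP-D3(BJ)/def2-SVP in the gas phase.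

Now the energy difference between the two sides of the step. The optimised minima give a reaction energy of -3.1 kcal/mol in electronic energy between the separate, relaxed molecules of the two sides at B3LYP-D3(BJ)/def2-SVP in the gas phase. On the same geometries, the first single point yields a reaction energy of -2.8 kcal/mol in electronic energy between the separate, relaxed molecules of the two sides at B3LYP/def2-SVP//B3LYP-D3(BJ)/def2-SVP in the gas phase. Next comes a reaction energy of -1.4 kcal/mol in electronic energy between the separate, relaxed molecules of the two sides at M06-2X/def2-TZVP//B3LYP-D3(BJ)/def2-SVP in the gas phase. The series closes with a reaction energy of -2.2 kcal/mol in electronic energy between the separate, relaxed molecules of the two sides at ωB97M-V/def2-TZVP//B3LYP-D3(BJ)/def2-SVP in the gas phase.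

What separates each single-point barrier from the barrier at the level of the geometries? For the first of the three, going from B3LYP-D3(BJ)/def2-SVP to B3LYP/def2-SVP//B3LYP-D3(BJ)/def2-SVP, in electronic energy in the gas phase, raises the barrier, counted from the separated molecules, by 5.1 kcal/mol. For the second, going from B3LYP-D3(BJ)/def2-SVP to M06-2X/def2-TZVP//B3LYP-D3(BJ)/def2-SVP, in electronic energy in the gas phase, raises the barrier, counted from the separated molecules, by 9.7 kcal/mol. For the third, going from B3LYP-D3(BJ)/def2-SVP to ωB97M-V/def2-TZVP//B3LYP-D3(BJ)/def2-SVP, in electronic energy in the gas phase, raises the barrier, counted from the separated molecules, by 10.7 kcal/mol.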